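Start with the ring of atoms in which the bonds change, and take it from the reaction as drawn: `C[C:8]#[N+:1][O-:9].CC/[CH:5]=[CH:2]/[N+](=O)[O-]>>CC[C@@H:5]1[C:8](C)=[N:1][O:9][C@H:2]1[N+](=O)[O-]`. At the saddle point the reacting atoms form a ring of five: C8, N1, O9, C2, C5, and back to C8. As drawn, from left to right, this step is a 1,3-dipolar cycloaddition of a nitrile oxide to an alkene.

Now the molecules, atom by atom. In the nitrile oxide, C8 carries a methyl group and has a triple bond to N1. N1 has a formal plus charge, and O9, at the end of the chain, has a formal minus charge. C8 has no hydrogen. The alkene has a double bond between C5 and C2. C5 carries an ethyl group and one hydrogen, C2 carries a nitro group and one hydrogen, and the ethyl and nitro groups are drawn trans across C5-C2.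

Two bonds form, both between the two molecules. C8-C5 is a new carbon-carbon bond and O9-C2 is a new carbon-oxygen bond. As drawn, then, the methyl-bearing carbon of the nitrile oxide joins the ethyl-bearing carbon of the alkene, and the oxygen joins the nitro-bearing carbon. C5-C2 drops to a single bond. C8-N1 is triple in the reactant and double in the product. N1-O9 is drawn single on both sides, so the drawings give me no change to note there. Nothing is marked as breaking: every atom keeps its old neighbours and the two new bonds come on top.

The product is an isoxazoline, and its ring runs C8, N1, O9, C2, C5. C8 still carries its methyl group, now with a double bond to N1. The formal charges on N1 and O9 are gone, while the nitro group keeps its own. C5 ends up with the ethyl group and its hydrogen, C2 with the nitro group and its hydrogen, and both are drawn as stereocentres. So the ring of the product has a substituent on each of its three carbons, and the nitro-bearing carbon is the one bonded to the ring oxygen.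

At B3LYP-D3(BJ)/def2-SVP in the gas phase: electronic energies, counted from the complex of the two partners; a bond's progress is the share made of its change in Wiberg bond order between the path's two ends. The barrier comes to 18.7 kcal/mol, the reaction energy to -31.7 kcal/mol. At the saddle point C8-C5 measures 2.12 Å (bond order 0.34) and O9-C2 measures 2.32 Å (bond order 0.21). There the two forming bonds have come 28% of their way on the mean; in its class, 1,461 steps computed alike, the median is 26% and eight of ten lie between 21% and 31%: this step lies inside that span. These steps split at their median reaction energy, -34.6 kcal/mol: the more downhill half has its saddle points at a median of 24%, the other half at 29%: in this class the bonds have come less far at the saddle points of the more downhill steps; this step is of the less downhill half. Beside two other classes computed alike, from the most downhill on, each with its median reaction energy and the median of how far the bonds have come at its saddle points: this step's own class, 1,461 steps: -34.6 kcal/mol, 26%; 66 steps of the kind a transfer of two hydrogens from formic acid to a carbonyl group, drawn as one step: -17.7 kcal/mol, 42%; 632 steps of the kind an electrocyclic ring opening of a cyclobutenone to a vinylketene: -1.5 kcal/mol, 59%. On a next step of this step's class allow for 5 points to either side of the class's median: eight of ten or more of its steps lie within that; less far the more downhill that next step is. For steps of this kind the more reliable ωB97M-V/def2-TZVP puts the reaction energy about 10 kcal/mol lower than B3LYP-D3(BJ)/def2-SVP does, which would make it about -42 kcal/mol for this step. At ωB97M-V/def2-TZVP the median reaction energy for this step's class would be about -45 kcal/mol in place of -34.6 kcal/mol.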